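Can a calculation tell you which way round `C#Cc1cccc(F)c1` adds across `C=[N+]1CCC(=O)[N-]1`? Start by reading the two molecules with their atoms labelled. One of them, `O=C1CC[N+:8](=[CH2:9])[N-:1]1`, is a five-membered ring with a carbonyl group in it. N8 carries the positive charge and a double bond to the methylene carbon C9, and its ring neighbour N1 carries the negative charge. The other, `Fc1cccc([C:6]#[CH:5])c1`, has a triple bond between C5 and C6. Which carbon bears what? C6 bears the fluorophenyl group, and C5 is the terminal carbon with its hydrogen.

What has to happen? C9 and N1 are the two ends that take up the alkyne, and each needs a new bond to one of its carbons. There are two ways to pair them, and you can write both down. On the substituted carbon at carbon path, `O=C1CC[N+:8](=[CH2:9])[N-:1]1.Fc1cccc([C:6]#[CH:5])c1>>O=C1CC[N:8]2[CH2:9][C:6](c3cccc(F)c3)=[CH:5][N:1]12`, C9-C6 forms and N1-C5 forms. On the substituted carbon at nitrogen path, `O=C1CC[N+:8](=[CH2:9])[N-:1]1.Fc1cccc([C:6]#[CH:5])c1>>O=C1CC[N:8]2[CH2:9][CH:5]=[C:6](c3cccc(F)c3)[N:1]12`, C9-C5 forms and N1-C6 forms. You can read the names off the drawings: C6 ends up bonded to C9 in one product and to N1 in the other. On both paths C9-N8 drops to a single bond, and C5-C6, drawn triple at the start, is drawn double in the product. Each product holds two five-membered rings sharing one bond.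

Three things are open. How far has each new bond come at its transition state? How high is each barrier? And what tells the two transition states apart?

You need one definition for following the bonds: by bond order is meant the Wiberg bond order in the IAO basis, by charge the IAO charge, at B3LYP-D3(BJ)/def2-SVP. Take the pairing that puts C9 on the substituted carbon. C9-C6 stands at 29% of its change in bond order at the transition state of the substituted carbon at carbon path, and N1-C5 stands at 30% of its change in bond order. Now swap the pairing, with C9 on the terminal carbon. C9-C5 stands at 37% of its change in bond order at the transition state of the substituted carbon at nitrogen path, and N1-C6 stands at 15% of its change in bond order.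

How high, then, are the barriers? Here is the convention for every energy from now on: unless the sentence names something else, read every energy as electronic energy at ωB97M-V/def2-TZVP on geometries from B3LYP-D3(BJ)/def2-SVP in the gas phase and every barrier as measured from the separated molecules. Set the two paths side by side. The barrier in electronic energy above the separated molecules at ωB97M-V/def2-TZVP//B3LYP-D3(BJ)/def2-SVP in the gas phase on the substituted carbon at nitrogen path, 9.0 kcal/mol, and that on the substituted carbon at carbon path, 10.0 kcal/mol, are about the same. What is the gap? The barrier in electronic energy above the separated molecules at ωB97M-V/def2-TZVP//B3LYP-D3(BJ)/def2-SVP in the gas phase of the substituted carbon at carbon path and that of the substituted carbon at nitrogen path lie 1.0 kcal/mol apart, which counts as about the same. And the opening question? The substituted carbon at nitrogen path and the substituted carbon at carbon path lie too close to name a winner.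

What about the products? The reaction energy in electronic energy between the separate, relaxed molecules of the two sides at ωB97M-V/def2-TZVP//B3LYP-D3(BJ)/def2-SVP in the gas phase on the substituted carbon at carbon path, -59.7 kcal/mol, is lower than that on the substituted carbon at nitrogen path, -58.1 kcal/mol.

What tells the transition states apart? Begin with the methylene end of the ring molecule. The charge on C9 at the transition state of the substituted carbon at nitrogen path, -0.16 e, and that at the transition state of the substituted carbon at carbon path, -0.16 e, are about the same. Next, the nitrogen end. The charge on N1 at the transition state of the substituted carbon at carbon path, -0.27 e, is more positive than that at the transition state of the substituted carbon at nitrogen path, -0.31 e. Now look at the alkyne carbons, each of which changes partner between the paths. The calculation places C6 with a charge of -0.10 e at the transition state of the substituted carbon at carbon path and C5 with a charge of -0.15 e. Swap the pairing and you meet C5 with a charge of -0.25 e at the transition state of the substituted carbon at nitrogen path and C6 with a charge of 0.00 e.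

Which new bond has come further on each path? C9-C5 is further along than N1-C6 at the transition state of the substituted carbon at nitrogen path, while N1-C5 and C9-C6 are about equally far along at the transition state of the substituted carbon at carbon path. And where do the transition states stand along their paths? The transition state is early in both paths.

Last comes a second pair of barriers for the same two transition states, for you to set beside the first pair. The barrier in electronic energy above the separated molecules at B3LYP-D3(BJ)/def2-SVP in the gas phase on the substituted carbon at carbon path, 6.3 kcal/mol, is higher than that on the substituted carbon at nitrogen path, 3.2 kcal/mol.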